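`N#Cc1ccc([C:3]#[N+:7][S-:6])cc1.CS[CH:2]=[CH2:5]`

A para-cyanophenyl ring sits on C3 and a methylthio group sits on C2 in the reaction as drawn: `N#Cc1ccc([C:3]#[N+:7][S-:6])cc1.CS[CH:2]=[CH2:5]>>CS[C@@H:2]1[C:3](c2ccc(C#N)cc2)=[N:7][S:6][CH2:5]1`. The step drawn here, read from left to right, is a 1,3-dipolar cycloaddition of a nitrile sulfide to an alkene.

What is each molecule on the left? One partner is the nitrile sulfide, whose chain runs from C3 through N7 to S6. C3 is joined to N7 by a triple bond and also holds the aryl ring, N7 bears a formal positive charge, and S6 bears a formal negative charge. The other partner is methyl vinyl sulfide. Its C2 and C5 share a double bond; C2 carries one hydrogen and the sulfur of the methylthio group, and C5 is a methylene end with two hydrogens.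

What stands on the right? The product is one molecule without formal charges, and it holds a five-membered ring with sulfur and nitrogen in it. The aryl ring and the methylthio group are now substituents on that ring, on neighbouring carbons.

Which bonds are new? Two bonds form. C3-C2 forms between the aryl-bearing carbon and the carbon with the methylthio group, and S6-C5 forms between the sulfur end of the nitrile sulfide and the methylene end of the alkene.

Which bonds are gone? The drawing shows no bond gone outright. C2-C5 drops to a single bond, and C3-N7, triple on the left, stands as a double bond on the right.

What is new at C2? It is drawn as a stereocentre, with one hydrogen on it.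

All energies are electronic energies in the gas phase; both levels are run on one set of geometries, from B3LYP-D3(BJ)/def2-SVP; each reaction energy is taken between the separate, relaxed molecules of the two sides. This step's reaction energy is -46.4 kcal/mol at M06-2X/def2-TZVP and -52.8 kcal/mol at ωB97M-V/def2-TZVP: the reaction energy shifts by -6.4 kcal/mol. Over 792 counted steps of this class, the median shift is -6.0 kcal/mol and eight of ten fall between -6.6 kcal/mol and -5.3 kcal/mol; this step is among those counted and lies inside that span. Given a further step of the class, the reaction energy at ωB97M-V/def2-TZVP is estimated as the one at M06-2X/def2-TZVP less 6.0 kcal/mol, allowing 0.7 kcal/mol, as far as that span reaches from the median; the margin is on the shift between the two levels alone, not on how accurate either level is. This step by the rule: -46.4 kcal/mol less 6.0 kcal/mol comes to -52.4 kcal/mol; the calculation at ωB97M-V/def2-TZVP has -52.8 kcal/mol, 0.4 kcal/mol away, inside the margin.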